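How far along its path does the saddle point of this step lie, and how does that compare with the other steps of its class?

Start with the bonds, reading them off the labels in `O=[c:6]1[o:1][c:3](-c2ccc(-c3ccco3)o2)[n:5][s:9]1>>O=[C:6]=[O:1].c1coc(-c2ccc([C:3]#[N+:5][S-:9])o2)c1`: C3-O1 and S9-C6 have to break, and no pair of atoms that is unbonded on the left becomes bonded on the right.

The step drawn here, read from left to right, is a loss of carbon dioxide from a 1,3,4-oxathiazol-2-one to a nitrile sulfide.

Now walk round the reactant, `O=[c:6]1[o:1][c:3](-c2ccc(-c3ccco3)o2)[n:5][s:9]1`. It has three rings, each of them five-membered. In the heterocycle, C6 is bonded to O1, O1 to C3, C3 to N5, N5 to S9, and S9 back to C6. C6 carries a carbonyl oxygen outside the ring and sits between O1 and S9. C3 sits between O1 and N5, and as drawn it shares a double bond with N5. C3 also bears the one carbon substituent of the heterocycle: a furan ring, joined through the carbon next to its oxygen. That furan carries a second furan on its other carbon next to oxygen, joined in the same way. N5, S9 and O1 bear no substituent.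

Cutting C3-O1 and S9-C6 opens the heterocycle and gives two molecules. One is carbon dioxide, `O=[C:6]=[O:1]`, made of C6, its carbonyl oxygen and O1. C6-O1 rises to a double bond, and C6 ends up with two double bonds to oxygen. The other is `[S-:9][N+:5]#[C:3]c1ccc(-c2ccco2)o1`, which holds C3, N5 and S9 in a chain. C3 keeps its furan substituent, C3-N5 rises to a triple bond, and S9 stays on N5 as the terminal atom. N5 now carries a formal positive charge and S9 a formal negative charge, whereas the reactant as drawn has no formal charges. The two furan rings stand alike on both sides of the arrow.

How far a bond has come means the share that it has made of its change in Wiberg bond order between the path's two ends; energies are electronic, at B3LYP-D3(BJ)/def2-SVP, in the gas phase, counted from the minimum at the reactant end of the path. 34.8 kcal/mol is the barrier, +7.6 kcal/mol the reaction energy. At the saddle point C3-O1 measures 2.04 Å (bond order 0.28) and S9-C6 measures 2.17 Å (bond order 0.54). On the mean the two breaking bonds have come 60% of their way at the saddle point; the 237 steps of its class computed alike show a median of 62%, eight of ten between 61% and 63%: this step lies at the lower edge of that span, within a point of its end. Halved at the median of their reaction energies, +8.3 kcal/mol, these steps show a median of 62% at the saddle points of the less uphill half and of 62% in the other half: within a point of each other: in this class the two halves do not part; this step is of the less uphill half. Three classes computed alike, in the order of their median reaction energies, each with that median and with the median of how far the bonds have come at its saddle points: 417 steps of the kind a 1,3-dipolar cycloaddition of an azimine to an alkyne: -50.3 kcal/mol, 30%; 32 steps of the kind a 1,3-dipolar cycloaddition of a nitrone to a thiocarbonyl group: -15.2 kcal/mol, 34%; this step's own class, 237 steps: +8.3 kcal/mol, 62%. Of every 100 steps of this step's class 100 have the bond in C3-O1's place further along at the saddle point, 0 the one in S9-C6's place, and in 0 the two are level or no call can be made; in this step C3-O1 is the further along. Eight of ten or more of the steps of this step's class keep within one point of its median; allow for as much on a next step of the class. With the geometries unchanged, a better level, ωB97M-V/def2-TZVP, gives this step a barrier of 42.6 kcal/mol and a reaction energy of +17.7 kcal/mol. At ωB97M-V/def2-TZVP the median reaction energy for this step's class would be about +17 kcal/mol in place of +8.3 kcal/mol.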